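On seeing the structures, the forecaster thought of a carbon nucleophile meeting an imine while a proton passes from one nitrogen to the other. It reasoned that the negatively charged carbon should be strongly nucleophilic. The forecaster judged that the other molecule would be open to approach, since its substituents are small.

What would that mean for the proton? The forecaster argued that the hydrogen on a positively charged nitrogen should be very acidic, and that the imine nitrogen should be basic enough to take it. It expected the proton to have moved only partly at the saddle point, with its old bond stretched somewhat and its new contact still beyond a normal bond length.

And for the climb? The forecaster reasoned that cancelling the formal charges should give a strong driving force, and that this force should push the transition state toward the reactant side. A small barrier above the encounter complex was expected.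

Now the structures themselves, with names for the two molecules: partner A is `C[C-:9]=[NH2+:10]`, which bears H10, C9 and N10, and partner B is `[H]/[N:5]=[CH:2]/[CH2:3][CH3:4]`, which bears C2, C3, C4 and N5. The labelled reaction is `[H]/[N:5]=[CH:2]/[CH2:3][CH3:4].C[C-:9]=[NH2+:10]>>[H]/[N:10]=[C:9](\C)[CH2:3][CH:2]([NH2:5])[CH3:4]`. As drawn, C3-C9 forms between the two molecules. Inside the imine, C3-C4 breaks and C2-C4 forms, so the methyl group C4 moves from C3 to C2. The hydrogen H10 changes nitrogen: N10-H10 breaks and N5-H10 forms.

Where do the carbon atoms stand at the saddle point? The optimised structure has C3-C9 at 2.03 Å at the transition state and C3-C4 at 2.22 Å. The migrating methyl group is caught between its two carbons, with C2-C4 at 2.25 Å. The mode that carries the system over the top has a single imaginary frequency of 655i cm-1.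

Where is the proton? The old bond starts with N10-H10 at 1.04 Å at the reactant end of the path, and the saddle point has N10-H10 at 1.07 Å at the transition state. The forecast of 1.15 Å for N10-H10 was 0.08 Å too long, which counts as a hit. On the receiving side the calculation finds N5-H10 at 1.71 Å. For this contact, the forecast of 1.45 Å for N5-H10 was 0.26 Å too short.

How far have the bonds come? A word on the yardstick: the bond orders are of Wiberg's kind, in the IAO basis and the charges are IAO charges, at B3LYP-D3(BJ)/def2-SVP. Among the carbon-carbon bonds, C3-C4 stands at 67% of its change in bond order at the transition state, and C3-C9 stands at 47% of its change in bond order. For the methyl group's new attachment, C2-C4 stands at 24% of its change in bond order. The two bonds to H10 come next: N10-H10 stands at 11% of its change in bond order, and N5-H10 stands at 9% of its change in bond order. Over all five, the several forming and breaking bonds have made 32% of their change in bond order on average. On the position of the saddle point, the blind forecast that the transition state would be early holds: this is an early transition state.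

What does each molecule pay to reach that shape? The convention comes in here: what follows is electronic energy at M06-2X/def2-TZVP on geometries from B3LYP-D3(BJ)/def2-SVP in the gas phase wherever nothing else is named, with each barrier counted from the complex of the two partners. The one price is 4.5 kcal/mol of electronic energy to distort partner A into its transition-state shape at B3LYP-D3(BJ)/def2-SVP in the gas phase. The imine, whose methyl group is in transit, needs 74.7 kcal/mol of electronic energy to distort partner B into its transition-state shape at B3LYP-D3(BJ)/def2-SVP in the gas phase. Against these costs stands an electronic interaction energy of -26.3 kcal/mol between the two distorted partners at the transition state at B3LYP-D3(BJ)/def2-SVP in the gas phase.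

How high is the barrier, then? With the same geometries throughout, the barrier in electronic energy above the complex of the two partners in the gas phase, always with the saddle point and the minima on both sides as optimised at B3LYP-D3(BJ)/def2-SVP, comes to 65.7 kcal/mol at B3LYP-D3(BJ)/def2-SVP, 72.4 kcal/mol at ωB97M-V/def2-TZVP and 69.3 kcal/mol at M06-2X/def2-TZVP. The blind forecast of 9.0 kcal/mol for the barrier in electronic energy above the complex of the two partners at M06-2X/def2-TZVP//B3LYP-D3(BJ)/def2-SVP in the gas phase was 60.3 kcal/mol too low.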